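`COC[C:5]1=[CH:9][CH2:4][N:7]=[N:3][C@H:2]1c1ccccc1>>COC/[C:5]([CH:9]=[CH2:4])=[CH:2]\c1ccccc1.[N:7]#[N:3]`

`N#CC[C:5]1=[CH:9][CH2:4][N:7]=[N:3][C@H:2]1c1ccccc1>>N#CC/[C:5]([CH:9]=[CH2:4])=[CH:2]\c1ccccc1.[N:7]#[N:3]`

One class holds both reactions shown: taken from left to right as drawn, either one is a retro-Diels-Alder loss of dinitrogen from a 3,6-dihydropyridazine to a diene.

The two structures differ at one place: the group on C5 is methoxymethyl in the methoxymethyl member and cyanomethyl in the cyanomethyl member. On the left-hand side of either reaction stands one molecule, a six-membered ring with two neighbouring nitrogen atoms. On the right-hand side stand two molecules, dinitrogen and an open-chain diene. Two bonds break in both members, C4-N7 and C2-N3, and the ring is lost with them. N3-N7, drawn double on the left, is a triple bond on the right. C4-C9 rises to a double bond, and so does C5-C2. C9-C5 drops to a single bond. The chain of the diene thus runs C4, C9, C5, C2.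

The changed group stands directly on C5 on both sides, and C5 is an atom whose bonds change, as C5-C2 and C9-C5 both end there. On the left-hand side, C5 is next to C2, which is bonded to N3. On the right-hand side, C5 is an inner carbon of the diene chain, with C2 and C9 as its neighbours. Within the group, the methylene carbon is the atom bonded to C5; the methoxy oxygen and the cyano carbon each stand two bonds from C5.

Only the kind of energy changes; level and medium stay B3LYP-D3(BJ)/def2-SVP and the gas phase; lower means more negative or less positive, and a lower member is named only where the two differ by more than 1.0 kcal/mol; either member's reaction energy is a difference between the separate, relaxed molecules of the two sides: right-hand side less left-hand side; the structures of reactants and products were optimised once, at B3LYP-D3(BJ)/def2-SVP, and their harmonic frequencies come from that level too; free energy is meant at 298.15 K, with each molecule as an ideal gas at 1 atm; one molecule ends as two in both reactions: translation and rotation are gained at the cost of vibration, a gain of entropy that the free energy counts and the electronic energy does not.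

In electronic energy the reaction energy of the methoxymethyl member is -33.5 kcal/mol and that of the cyanomethyl member -33.9 kcal/mol; the two differ by 0.4 kcal/mol: too close to call.

The reaction energies in free energy are -46.7 kcal/mol (the methoxymethyl member) and -48.1 kcal/mol (the cyanomethyl member): a difference of 1.4 kcal/mol, and the cyanomethyl member lies lower.

On paper, the cyanomethyl member's reaction forwards and the methoxymethyl member's backwards add up to an exchange, whose energy is the cyanomethyl member's reaction energy less the methoxymethyl member's.

On going from electronic energy to free energy the reaction energy of the methoxymethyl member shifts by -13.2 kcal/mol, the one of the cyanomethyl member by -14.2 kcal/mol; that takes the difference from -0.4 kcal/mol to -1.4 kcal/mol: a change of 1.0 kcal/mol.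

From 253 reactions of this class 315 pairs were formed and counted: a reaction energy shifts by 14.8 kcal/mol in the median, a difference by 0.4 kcal/mol (sizes only); eight in ten differences change by 0.8 kcal/mol at most; 240 pairs can be ranked in electronic energy, and in free energy the ranking is unchanged in 216, reversed in none and lost, as too close, in 24; this pair is one of the pairs counted for the class.

For one more pair from the class, the difference in free energy can be put equal to the one in electronic energy, a rule that is off by 0.8 kcal/mol or less eight times out of ten; of the 240 ranked pairs the ranking survives in 216; one reaction energy alone shifts by 14.8 kcal/mol in the median, at least double the 0.4 kcal/mol of a difference; the counts compare one setting with the other and give no verdict on the harmonic treatment.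

In this pair the difference changes by 1.0 kcal/mol, outside the rule's 0.8 kcal/mol; and a ranking is possible in free energy (the cyanomethyl member lower) but not in electronic energy.

How often such an estimate holds was counted on some computed cases of the class; for further cases it may hold less often.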